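Start with the drawing and with the groups that sit on the reacting atoms: `N#CC[C:2](CC#N)=[C:7]=O.[CH:9]#[CH:1]>>N#CC[C:2]1(CC#N)[C:7](=O)[CH:9]=[CH:1]1`. The step drawn here, read from left to right, is a [2+2] cycloaddition of a ketene with an alkyne to a cyclobutenone. The left side holds two molecules. One is the ketene `N#CC[C:2](=[C:7]=O)CC#N`, in which C2 bears two cyanomethyl arms and C7 bears the ketene oxygen. Each cyano group stands one methylene away from C2, and neither stands on a reacting atom. The other molecule is acetylene, `[CH:9]#[CH:1]`, with one hydrogen on C9, one hydrogen on C1 and no further group; its two ends are alike, and only the labels tell them apart. The right side holds one molecule, `N#CC[C:2]1(CC#N)[CH:1]=[CH:9][C:7]1=O`, a four-membered ring ketone. Two bonds form. C2-C1 joins the carbon with the two arms to one acetylene carbon, and C7-C9 joins the carbon with the oxygen to the other acetylene carbon. C2-C7 drops to a single bond. C9-C1 drops to a double bond. No bond between the labelled atoms is gone from the drawing, as each of these two remains in the product as a bond of the ring. On the product side, C2 is a quaternary carbon, C7 is the ketone carbon, and C9 and C1 are the alkene carbons, each with its hydrogen. In this class two molecules become one; the two reaction energies told here are taken between the separate, relaxed molecules of the two sides, as the product side's energy less the reactant side's; energies, geometries and harmonic frequencies alike come from B3LYP-D3(BJ)/def2-SVP, gas phase. In electronic energy the reaction energy is -48.0 kcal/mol, with zero-point energy -43.7 kcal/mol: this step's correction comes to +4.3 kcal/mol. The correction is a change in zero-point energy, the energy that every vibration keeps even at absolute zero: two molecules end as one, so free motion has turned into further vibrations, and the product side holds more zero-point energy. Taking every class together, over 22,029 computed steps in which two molecules become one, none larger than 28 non-hydrogen atoms, +4.5 kcal/mol is the median correction, and from +3.4 kcal/mol to +5.6 kcal/mol lie four in five; so a step of no known class is estimated by its electronic reaction energy plus 4.5 kcal/mol, with 1.1 kcal/mol as the margin. That count is mostly of cycloadditions, though, and a whole class of any kind can lie outside its margin. In this one class 76 steps are counted: median correction +4.0 kcal/mol, four fifths of them between +3.5 kcal/mol and +5.2 kcal/mol; this step's own correction lies inside that range. With the class known, add 4.0 kcal/mol to a further step's electronic reaction energy to get the one with zero-point energy, with a margin of 1.2 kcal/mol, as far as that range reaches from the median; neither margin says how accurate a reaction energy is at this level: each measures the spread of the correction. Worked on this step, the rule by the count of molecules gives -43.5 kcal/mol; computed: -43.7 kcal/mol; 0.2 kcal/mol apart, inside the count's margin of 1.1 kcal/mol. With the class known, -48.0 kcal/mol plus 4.0 kcal/mol comes to -44.0 kcal/mol, which leaves 0.3 kcal/mol to the computed -43.7 kcal/mol, inside the class's margin of 1.2 kcal/mol; of the two the rule by the count of molecules lands nearer.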